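A: On seeing `c1c(ccc(S(C)(=O)=O)c1)-c1c(-c2ccc(cc2)F)nc(n[c:2]1[O-:4])Cc1ccccc1.c1cc(ccc1[CH2:9][Br:7])F>>c1c(ccc(F)c1)[CH2:9][O:4][c:2]1nc(nc(-c2ccc(cc2)F)c1-c1ccc(S(C)(=O)=O)cc1)Cc1ccccc1.[Br-:7]`, the forecaster thought that O4 would attack C9 from the back and that bromide would leave from the opposite side.

B: How is the step classed, and what changes in the drawing?

A: As drawn, the step is a substitution of halide by an aryloxide. In the drawing, O4-C9 forms and C9-Br7 breaks.

B: How high should the barrier be, from the structures alone?

A: The forecaster reasoned that the negative charge would be spread over O4, the adjacent ring nitrogen and the ring itself. It expected the sulfonylphenyl and fluorophenyl groups to draw that charge further away, and it judged the oxygen a fairly weak nucleophile. The forecaster concluded that this would raise the barrier.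

B: And the other partner?

A: The forecaster argued that C9 should be a good electrophile and that bromide should be an excellent leaving group. From these two sides the forecaster inferred a figure for the barrier.

B: What about the two changing bonds at the saddle point?

A: The forecaster pictured a partly cationic C9 at the saddle point. It expected C9-Br7 to stretch and O4-C9 to remain well beyond its final length.

B: Before the barrier, what kind of energy are we reading?

A: Values are gas-phase free energy (Grimme's treatment of low modes, 1 atm and 298 K), counted from the two partners' complex, if nothing else is said. The origin of the energies and geometries is OrbMol v2, a neural network potential.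

B: How high is it?

A: The calculation finds a 19.4 kcal/mol barrier, and the blind forecast of 11.0 kcal/mol for the barrier was 8.4 kcal/mol too low. The path was traced from one starting conformer.

B: What do the bonds look like at the transition state?

A: GFN2-xTB provided charges and Wiberg bond orders. The optimised structure has an O4-C9 bond order of 0.35 at the transition state and a C9-Br7 bond order of 0.42. Beside them stands a C2-O4 bond order of 1.34.

B: And the charge on each partner? Call the anion the substrate and the neutral halide the fluorobenzyl bromide.

A: The substrate has given up charge at the saddle point, and the fluorobenzyl bromide has taken up charge at the saddle point.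

B: Now the lengths. What of O4-C9?

A: Computed geometry shows O4-C9 of length 1.46 Å at the product end of the path. Next comes O4-C9 at 1.98 Å in the transition state, and the forecast of 2.05 Å for O4-C9 proved 0.07 Å too long.

B: And the bond to bromine?

A: In the calculation we find C9-Br7 of length 1.97 Å in the path's first minimum. Beside it stands C9-Br7 at 2.59 Å at the saddle, and the forecast of 2.35 Å for C9-Br7 turned out 0.24 Å too short. The potential aims to copy ωB97M-V in def2-TZVPD.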